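`C1OCC12[NH:4][CH2:5]2`

Question: how high is the barrier for moving H5 from C5 to N4 in `[CH2:5]1[NH:4]C12COC2`, and how does that number depend on the level at which it is evaluated?

Answer. Two bonds change in this step: C5-H5 breaks and N4-H5 forms. The labelled reaction is `C1OCC12[NH:4][CH2:5]2>>C1OCC12[NH2+:4][CH-:5]2`. In the reactant, N4 and C5 are direct neighbours in a three-membered ring whose third atom is the spiro carbon, and that spiro carbon also belongs to a four-membered ring holding one oxygen. N4 carries one hydrogen and C5 carries two, H5 among them. In the product `[CH-:5]1[NH2+:4]C12COC2` both rings are still drawn as they were; N4 now bears two hydrogens and a formal positive charge, and C5 keeps one hydrogen and bears a formal negative charge. The hydrogen therefore passes between two atoms that are bonded to each other, and neutral atoms become a pair of opposite formal charges side by side.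

What does that cost at the saddle point, and what does the product minimum cost against the reactant minimum? For the energies one convention applies throughout: barriers are counted from the minimum at the reactant end of the path; unless something else is named they are given in electronic energy, in the gas phase, at B3LYP-D3(BJ)/def2-SVP. The saddle point and the minima on both sides were optimised there, and every other level is a single point on those geometries.

For the climb from `C1NC12COC2` to the saddle point, the barrier in electronic energy above the minimum at the reactant end of the path in the gas phase, always with the saddle point and the minima on both sides as optimised at B3LYP-D3(BJ)/def2-SVP, comes to 67.0 kcal/mol at B3LYP-D3(BJ)/def2-SVP, 67.4 kcal/mol at B3LYP/def2-SVP, 68.4 kcal/mol at M06-2X/def2-TZVP and 65.9 kcal/mol at ωB97M-V/def2-TZVP. The product side, at the geometry's own level, shows a reaction energy in electronic energy between the minima at the two ends of the path at B3LYP-D3(BJ)/def2-SVP in the gas phase that comes to 51.5 kcal/mol.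

What does the dispersion term contribute to this barrier? According to the calculation, at B3LYP-D3(BJ)/def2-SVP, in electronic energy, the D3(BJ) dispersion term moves the barrier, counted from the minimum at the reactant end of the path, by 0.4 kcal/mol, which counts as about the same. The reaction energy with that term left out is a reaction energy in electronic energy between the minima at the two ends of the path at B3LYP/def2-SVP//B3LYP-D3(BJ)/def2-SVP in the gas phase that comes to 52.0 kcal/mol.

Next come the two levels with the triple-zeta basis set. For the barrier, going from B3LYP-D3(BJ)/def2-SVP to M06-2X/def2-TZVP//B3LYP-D3(BJ)/def2-SVP, in electronic energy in the gas phase, raises the barrier, counted from the minimum at the reactant end of the path, by 1.3 kcal/mol. The same single points yield a reaction energy in electronic energy between the minima at the two ends of the path at M06-2X/def2-TZVP//B3LYP-D3(BJ)/def2-SVP in the gas phase that comes to 51.0 kcal/mol.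

For the remaining level, going from B3LYP-D3(BJ)/def2-SVP to ωB97M-V/def2-TZVP//B3LYP-D3(BJ)/def2-SVP, in electronic energy in the gas phase, lowers the barrier, counted from the minimum at the reactant end of the path, by 1.1 kcal/mol. Its single points on the two minima give a reaction energy in electronic energy between the minima at the two ends of the path at ωB97M-V/def2-TZVP//B3LYP-D3(BJ)/def2-SVP in the gas phase that comes to 49.7 kcal/mol.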